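Take the step as drawn and read it from the left: `CCOc1cccc([C:8]#[N+:3][S-:7])c1.Br[C:2]#[CH:5]>>CCOc1cccc(-[c:8]2[n:3][s:7][c:2](Br)[cH:5]2)c1`. What stands on the reacting atoms? Start with C8, the carbon of the first partner, `CCOc1cccc([C:8]#[N+:3][S-:7])c1`. It carries a benzene ring, and that ring bears an ethoxy group in the meta position, with one ring carbon between the carbon that holds C8 and the carbon that holds the oxygen. From C8 the chain goes on to N3 and ends at S7. N3 carries the formal positive charge, S7 the formal negative one, and neither of the two bears any further group. And the second partner, `[CH:5]#[C:2]Br`? It has two carbons joined by a triple bond. C2 carries bromine, C5 carries hydrogen, and that is the whole molecule.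

As drawn, from left to right, this step is a 1,3-dipolar cycloaddition of a nitrile sulfide to an alkyne.

What has to happen to get from the left side to the right? Two bonds form: C8-C5 and S7-C2. Which alkyne carbon goes where? C5, the carbon with the hydrogen, joins C8, the carbon with the benzene ring. C2, the carbon with the bromine, joins S7. No atom leaves: the bromine stays on C2, the hydrogen on C5, and the benzene ring on C8. C8-N3 and C5-C2 are triple bonds on the left and bonds of the new ring on the right. The nitrogen-sulfur bond is there on both sides.

Now read the product, `CCOc1cccc(-[c:8]2[cH:5][c:2](Br)[s:7][n:3]2)c1`. It holds a five-membered ring. Walk round it and you pass C8, N3, S7, C2 and C5. What do you find beside what? Nitrogen and sulfur are neighbours, the bromine stands on the carbon next to sulfur, and the carbon with the hydrogen lies between the carbon with the bromine and the carbon with the benzene ring. That benzene ring, with its ethoxy group still in the meta position, hangs on the carbon next to nitrogen. And the formal charges of the left side? The product is drawn with none.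

How far a bond has come means the share that it has made of its change in Wiberg bond order between the path's two ends; energies are electronic, at B3LYP-D3(BJ)/def2-SVP, in the gas phase, counted from the complex of the two partners. This step's barrier is 16.5 kcal/mol and its reaction energy -75.8 kcal/mol. At the saddle point C8-C5 measures 2.33 Å (bond order 0.22) and S7-C2 measures 2.76 Å (bond order 0.21). At the saddle point the two forming bonds have come 17% of their way on the mean; its class, 205 steps computed alike, has a median of 18%, with eight of ten from 16% to 20%: this step lies at the lower edge of that span, within a point of its end. These steps split at their median reaction energy, -75.4 kcal/mol: the more downhill half has its saddle points at a median of 17%, the other half at 19%: in this class the bonds have come less far at the saddle points of the more downhill steps; this step is of the more downhill half. Three classes, computed alike and ordered by their median reaction energies, each with that median and, behind it, the median of how far the bonds have come at its saddle points: this step's class, 205 steps: -75.4 kcal/mol, 18%; a rearrangement of an isocyanide to a nitrile, 195 steps: -19.3 kcal/mol, 61%; a loss of dinitrogen from a 2,5-disubstituted tetrazole to a nitrile imine, 74 steps: +20.4 kcal/mol, 68%. Eight of ten or more of the steps of this step's class keep within 2 points of its median; allow for as much on a next step of the class; less far the more downhill that next step is. On the same geometries the more reliable ωB97M-V/def2-TZVP gives this step a reaction energy of -84.1 kcal/mol. At ωB97M-V/def2-TZVP the median reaction energy for this step's class would be about -83 kcal/mol in place of -75.4 kcal/mol.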